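Before any calculation, a forecaster had the structures of this step, the bonds that change, the level and the medium, and it had no number of any kind. It saw no energy, no distance and no charge. The step as drawn is `C[CH:8]=[N+:6]=[N-:9].CC(=O)c1ccc(C[C:4]#[CH:5])cc1>>CC(=O)c1ccc(C[C:4]2=[CH:5][C@H:8](C)[N:6]=[N:9]2)cc1`. As drawn, from left to right, this step is a 1,3-dipolar cycloaddition of a diazo compound to an alkyne. Partner A is `C[CH:8]=[N+:6]=[N-:9]`, which bears N6, C8 and N9, and partner B is `[CH:5]#[C:4]Cc1ccc(C(C)=O)cc1`, which bears C4 and C5.

C8 of partner A carries a methyl group and a hydrogen, N6 is the central nitrogen, and N9 is the terminal one. C5 of partner B is the terminal alkyne carbon with its hydrogen. C4 carries a methylene group attached to a benzene ring, and that ring bears an acetyl group in the para position. Two bonds form, C8-C5 and N9-C4, and they close a five-membered ring of C4, C5, C8, N6 and N9. C8-N6 drops to a single bond. In the product the triple bond C5-C4 is drawn as a double bond, and C8 is a stereocentre. The drawing alone gives neither the height of the saddle point nor its geometry.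

The forecaster reasoned that partner A would act as a nucleophilic dipole. The forecaster judged partner B an essentially unactivated alkyne. It reasoned that the aryl ketone was too remote to conjugate with the triple bond. The frontier-orbital gap should therefore stay relatively large. The forecaster expected a barrier above that of an activated alkyne and below that of a simple alkene. It judged the methyl group on C8 a small effect on that barrier. The forecaster reasoned that the carbon-carbon pairing was the stronger one. It expected C8 to stand at the shorter distance from its partner atom C5, and it expected N9 to stand at the longer distance from C4. The forecaster expected a strongly exothermic step, since two new sigma bonds would replace a pi bond and the dipole. It concluded that the transition state would be early, with both forming bonds still long.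

The calculation locates a saddle point with a single imaginary frequency of 467i cm-1, and the path runs in one stage. The optimised structure has C8-C5 at 2.24 Å at the transition state; the forecast of 2.22 Å for C8-C5 is 0.02 Å shorter than the calculated value and counts as a hit. The other forming bond stands with N9-C4 at 2.39 Å; the forecast of 2.60 Å for N9-C4 is 0.21 Å longer than the calculated value. The closed ring carries C8-C5 at 1.49 Å at the product end of the path and N9-C4 at 1.44 Å. As for the motion across the saddle point, C8-C5 makes up 64% of the stretching of the two forming bonds in the imaginary mode, and N9-C4 makes up 36% of the stretching of the two forming bonds in the imaginary mode.

The next question concerns the electrons shared in these bonds. By bond order is meant the Wiberg bond order in the IAO basis, by charge the IAO charge, at B3LYP-D3(BJ)/def2-SVP. The new contacts stand at C8-C5 with a bond order of 0.30 at the transition state and N9-C4 with a bond order of 0.22. The bonds that the partners bring with them stand at C8-N6 with a bond order of 1.32, C5-C4 with a bond order of 2.58 and N6-N9 with a bond order of 2.28. In terms of progress, C8-C5 has made 29% of its change in bond order, and N9-C4 has made 21% of its change in bond order. The step carries a synchronicity of 0.83 at the transition state. The two forming bonds have made 25% of their change in bond order on average at the transition state; the blind forecast that the transition state would be early holds: the saddle point is early.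

Charge moves between the partners as well: partner A has given up 0.10 e of charge at the transition state, and partner B has taken up 0.10 e of charge at the transition state. On the atom that begins the carbon-carbon contact, the calculation has -0.22 e on C8 at the reactant end of the path and -0.12 e on C8 at the transition state. The terminal nitrogen carries -0.19 e on N9 at the reactant end of the path and -0.13 e on N9 at the transition state. On the orbital side, the gap from the HOMO of partner A to the LUMO of partner B at B3LYP-D3(BJ)/def2-SVP, 4.0 eV, is smaller than the gap from the HOMO of partner B to the LUMO of partner A at B3LYP-D3(BJ)/def2-SVP, 5.7 eV.

Energies remain. Unless something else is named, barriers are counted from the complex of the two partners and given in electronic energy with zero-point energy, in the gas phase, at ωB97M-V/def2-TZVP//B3LYP-D3(BJ)/def2-SVP. Over the whole step, the calculation arrives at a -49.5 kcal/mol reaction energy at ωB97M-V/def2-TZVP//B3LYP-D3(BJ)/def2-SVP in the gas phase, in electronic energy with zero-point energy, between the minima at the two ends of the path. For the climb to the saddle point, the computed figure is a 20.6 kcal/mol barrier at ωB97M-V/def2-TZVP//B3LYP-D3(BJ)/def2-SVP in the gas phase, in electronic energy with zero-point energy, above the complex of the two partners. The blind forecast of 14.0 kcal/mol for the barrier in electronic energy with zero-point energy above the complex of the two partners at ωB97M-V/def2-TZVP//B3LYP-D3(BJ)/def2-SVP in the gas phase lies 6.6 kcal/mol under the calculated value.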